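To get from left to right in `C=C[C:2]#[N+:1][O-:7].COC[CH:8]=[CH2:9]>>C=C[C:2]1=[N:1][O:7][CH2:9][C@@H:8]1COC`, do C2-C8 and O7-C9 have to be made, and does anything have to be broken?

The step drawn here, read from left to right, is a 1,3-dipolar cycloaddition of a nitrile oxide to an alkene.

Yes, those are the two new bonds, and no atom pair on the left loses its bond outright. C2-C8 ties the nitrile carbon to the substituted alkene carbon, and O7-C9 ties the oxygen to the methylene end of the alkene. Look first at the left side. In the nitrile oxide `C=C[C:2]#[N+:1][O-:7]`, C2 is triple-bonded to N1, which carries a formal positive charge and is bonded to O7, which carries a formal negative charge. C2 also bears a vinyl group. The alkene `[CH2:9]=[CH:8]COC` has a double bond between C8 and C9. C9 bears two hydrogens, while C8 bears one hydrogen and a methoxymethyl group. On the right, `C=C[C:2]1=[N:1][O:7][CH2:9][C@@H:8]1COC` is a neutral molecule with a five-membered ring of C2, N1, O7, C9 and C8. C2-N1 drops to a double bond, and C8-C9 drops to a single bond. The formal charges on N1 and O7 are gone. C8 is now a stereocentre, drawn with one defined configuration.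

All energies are electronic energies in the gas phase; a reaction energy is the difference between the separate, relaxed molecules of the two sides; one set of geometries, optimised at B3LYP-D3(BJ)/def2-SVP, serves both levels.

At B3LYP-D3(BJ)/def2-SVP this step's reaction energy is -44.9 kcal/mol; at B3LYP-D3(BJ)/def2-TZVP it is -40.8 kcal/mol, a shift of +4.1 kcal/mol.

For this class (1,539 counted steps), the median shift is +4.4 kcal/mol, with eight of ten between +3.3 kcal/mol and +5.6 kcal/mol; this step, one of those counted, lies inside that span.

For a further step of this class, add 4.4 kcal/mol to the value at B3LYP-D3(BJ)/def2-SVP, and the result estimates its reaction energy at B3LYP-D3(BJ)/def2-TZVP, give or take 1.2 kcal/mol, that span's farthest reach from its median; the margin tells how well the one level can stand in for the other in this class, not how accurate either is.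

Worked on this step, -44.9 kcal/mol plus 4.4 kcal/mol makes -40.5 kcal/mol; the calculation at B3LYP-D3(BJ)/def2-TZVP has -40.8 kcal/mol; the difference, 0.3 kcal/mol, is inside the margin. This step's reaction energy is better taken from ωB97M-V/def2-TZVP, which on the same geometries gives -51.2 kcal/mol.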